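Let us begin at the reactant end of the path, with the molecule just as it is drawn and the product written beside it: `C[C:6]#[N+:5][C-:10](c1cc(F)cc(F)c1)/[CH:2]=[C:8](/C)[CH3:4]>>C/[CH:6]=[N:5]/[C:10](c1cc(F)cc(F)c1)=[CH:2]\[C:8](C)=[CH2:4]`

Read the left side with me. C6 carries a methyl group and is triply bonded to N5. N5 bears the formal plus sign and is joined to C10, which bears the formal minus sign. C10 holds a phenyl ring with two fluorine atoms, and it is also joined to C2. C2 is double-bonded to C8, and C8 carries two methyl groups. One of those methyl carbons is C4, and it holds the hydrogen named H4.

As drawn, from left to right, this step is a [1,6] shift of hydrogen from a methyl group, cis to the dipole on the far carbon of the vinyl group, to the nitrile carbon of a C-vinyl nitrile ylide, giving a 2-azatriene.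

Before you compare the two sides, take one convention on board: the charges are IAO charges and the bond orders are of Wiberg's kind, in the IAO basis.

Now read the right side. The former H4 is bonded to C6, which keeps its methyl group and is double-bonded to N5. C10 is double-bonded to C2, and C8 is double-bonded to C4. So H4-C6 forms and H4-C4 breaks. Those are the one bond that forms and the one bond that breaks. In the carbon chain, C4-C8 rises to a double bond, C2-C10 rises to a double bond, and C8-C2 drops to a single bond. Count the atoms that stand between the two carbons sharing H4, and you find four: C8, C2, C10 and N5.

You need one more convention once energies enter: energies are given in electronic energy at B3LYP-D3(BJ)/def2-SVP in the gas phase and a barrier is counted from the minimum at the reactant end of the path, unless something else is named.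

Put your eye on H4 and its two carbons, C4 and C6. In the calculation, 1% of the way along the stretch of the path in which the bonds change, the electronic energy at B3LYP-D3(BJ)/def2-SVP in the gas phase lies 4.4 kcal/mol above the minimum at the reactant end of the path; H4-C6 measures 2.09 Å (bond order 0.05), H4-C4 measures 1.12 Å (0.89).

Where does the transition state lie? The transition state comes at 55% of the stretch of the path in which the bonds change.

How high is it? The climb comes out as a 10.9 kcal/mol barrier at B3LYP-D3(BJ)/def2-SVP in the gas phase, in electronic energy, above the minimum at the reactant end of the path. Right beside it stands a 14.3 kcal/mol barrier at ωB97M-V/def2-TZVP//B3LYP-D3(BJ)/def2-SVP in the gas phase, in electronic energy, above the minimum at the reactant end of the path.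

What are the distances around H4 at the saddle point? 55% of the way along the stretch of the path in which the bonds change, the electronic energy at B3LYP-D3(BJ)/def2-SVP in the gas phase lies 10.9 kcal/mol above the minimum at the reactant end of the path; H4-C6 measures 1.43 Å (bond order 0.40), H4-C4 measures 1.31 Å (0.53).

And how far have the bond changes come there? Judged by how far the bond changes have come at the transition state, 43% on average (under 40% early, over 60% late), the transition state is central; the per cent of the stretch says where it lies on the way, which is another measure.

The path runs in one stage.

Now stay with H4 and go on toward the product side of the saddle point, looking at C4 and C6 once again. 95% of the way along the stretch of the path in which the bonds change, the electronic energy at B3LYP-D3(BJ)/def2-SVP in the gas phase lies 3.8 kcal/mol below the minimum at the reactant end of the path; H4-C6 measures 1.10 Å (bond order 0.86), H4-C4 measures 1.99 Å (0.05).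

From the point at 95% of that stretch the energy has 11.8 kcal/mol yet to fall to the minimum at the product end of the path.

The calculation assigns the step a -15.6 kcal/mol reaction energy at B3LYP-D3(BJ)/def2-SVP in the gas phase, in electronic energy, between the minima at the two ends of the path.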